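`CC(=O)[CH2:6][O:5][N:3](C)C`

Look at the bonds before anything else. C6-N3 forms, and C6-O5 breaks. That is the whole list for `CC(=O)[CH2:6][O:5][N:3](C)C>>CC(=O)[CH2:6][N+:3](C)(C)[O-:5]`. In the starting molecule `CC(=O)[CH2:6][O:5][N:3](C)C` the methylene carbon C6 sits between the ketone carbon and the oxygen O5, and O5 is bonded to the nitrogen N3, which carries two methyl groups. In `CC(=O)[CH2:6][N+:3](C)(C)[O-:5]` the same methylene carbon is attached to N3 directly. What has happened to the formal charges? N3 now has four bonds and is drawn positive, while O5 keeps a single bond, the one to N3, and is drawn negative. The link between O5 and N3 is drawn single on both sides of the arrow, so the carbon C6 simply changes its partner from one of these neighbouring atoms to the other.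

Now you need an energy, and an energy always belongs to some level. For everything that comes next, the level is B3LYP-D3(BJ)/def2-SVP in the gas phase and the energies are given in electronic energy, unless something else is named; a barrier is counted from the minimum at the reactant end of the path. The saddle point and the minima on both sides of it were optimised there, and the two other levels are single points on those structures. So here are the questions for you. How high is the barrier for this migration of C6? And how far does the number differ when the level is exchanged while the structures stay as they are?

Take the shifts before the barriers. For one of the two other levels, in electronic energy in the gas phase, the change from B3LYP-D3(BJ)/def2-SVP to M06-2X/def2-TZVP//B3LYP-D3(BJ)/def2-SVP moves the barrier, counted from the minimum at the reactant end of the path, by 0.8 kcal/mol, which counts as about the same. And the remaining one? There, in electronic energy in the gas phase, the change from B3LYP-D3(BJ)/def2-SVP to ωB97M-V/def2-TZVP//B3LYP-D3(BJ)/def2-SVP lowers the barrier, counted from the minimum at the reactant end of the path, by 1.3 kcal/mol.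

With the shifts in hand you can read the barriers themselves, in the same order of levels: keeping the structures of the saddle point and of the minima on both sides as B3LYP-D3(BJ)/def2-SVP gave them, the barrier in electronic energy above the minimum at the reactant end of the path in the gas phase is 73.3 kcal/mol at B3LYP-D3(BJ)/def2-SVP, 74.1 kcal/mol at M06-2X/def2-TZVP and 72.0 kcal/mol at ωB97M-V/def2-TZVP.

What about the two ends of the path, the neutral starting molecule and the product with its separated charges? At the level of the geometries the calculation gives a reaction energy in electronic energy between the minima at the two ends of the path at B3LYP-D3(BJ)/def2-SVP in the gas phase that comes to 17.2 kcal/mol. Next in the order comes a reaction energy in electronic energy between the minima at the two ends of the path at M06-2X/def2-TZVP//B3LYP-D3(BJ)/def2-SVP in the gas phase that comes to 12.2 kcal/mol. The list closes with a reaction energy in electronic energy between the minima at the two ends of the path at ωB97M-V/def2-TZVP//B3LYP-D3(BJ)/def2-SVP in the gas phase that comes to 12.7 kcal/mol.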